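What the structures show as drawn comes with the reaction itself, `N#C[C:1]#[N+:9][O-:8].O=C1C=C(Cl)C(=O)[CH:2]=[CH:7]1>>N#C[C:1]1=[N:9][O:8][C@H:7]2C(=O)C=C(Cl)C(=O)[C@@H:2]12`: a cyano group stands on C1, and each of the alkene carbons C2 and C7 bears one hydrogen and has a ring carbonyl carbon as its neighbour. The step drawn here, read from left to right, is a 1,3-dipolar cycloaddition of a nitrile oxide to an alkene.

The nitrile oxide `N#C[C:1]#[N+:9][O-:8]` is an open chain of five heavy atoms. The carbon of the cyano group is bonded to C1, C1 is joined to N9 by a triple bond, and N9 is bonded to O8, with a formal positive charge on N9 and a formal negative charge on O8. The alkene `O=C1[CH:7]=[CH:2]C(=O)C(Cl)=C1` is a chlorinated para-benzoquinone: a six-membered ring with two carbonyl groups, two carbon-carbon double bonds and one chlorine. One of those double bonds is C2-C7, and the chlorine stands on the other. The two ends of C2-C7 differ in their surroundings. The carbonyl carbon bonded to C2 has the chlorine-bearing carbon as its other ring neighbour, whereas the carbonyl carbon bonded to C7 has a hydrogen-bearing ring carbon in that place.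

Two bonds form in this step. C1 of the nitrile oxide bonds to C2 in the new bond C1-C2, and O8 bonds to C7 in the new bond O8-C7. C2-C7 drops to a single bond. C1-N9 is drawn as a triple bond in the reactant and as a double bond in the product. N9-O8 is drawn as a single bond on both sides, and the drawing marks no bond as broken.

The product `N#C[C:1]1=[N:9][O:8][C@H:7]2C(=O)C=C(Cl)C(=O)[C@@H:2]12` has a five-membered ring, fused to the six-membered ring along the bond between C2 and C7. In that product, C1 still carries the cyano group and is bonded to N9 and C2, while O8 is bonded to N9 and C7. C2 and C7 each keep their hydrogen and their carbonyl neighbour, and both are drawn as stereocentres. The chlorine-bearing double bond and both carbonyl groups stand as they did in the quinone. At the saddle point the reacting atoms C1, C2, C7, O8 and N9 form a ring of five atoms.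

A bond's progress is the share made of its change in Wiberg bond order from end to end of the path; the energies, electronic, in the gas phase, at B3LYP-D3(BJ)/def2-SVP, count from the complex of the two partners. 15.4 kcal/mol is the barrier, -24.3 kcal/mol the reaction energy. The saddle point in numbers: C1-C2 2.18 Å (bond order 0.30) and O8-C7 2.29 Å (bond order 0.22). On the mean the two forming bonds have come 28% of their way at the saddle point; the 1,461 steps of its class computed alike show a median of 26%, eight of ten between 21% and 31%: this step lies inside that span. Halved at the median of their reaction energies, -34.6 kcal/mol, these steps show a median of 24% at the saddle points of the more downhill half and of 29% in the other half: in this class the bonds have come less far at the saddle points of the more downhill steps; this step is of the less downhill half. Three classes computed alike, in the order of their median reaction energies, each with that median and with the median of how far the bonds have come at its saddle points: this step's own class, 1,461 steps: -34.6 kcal/mol, 26%; 68 steps of the kind a [2+2] cycloaddition of two ketenes to a cyclobutane-1,3-dione: -27.8 kcal/mol, 39%; 284 steps of the kind a four-electron ring opening of a 1-azetine: -6.2 kcal/mol, 46%. In this step's class the bonds have come within 5 points of the class's median in eight of ten or more of the steps: so much to allow for on a next step of the class; less far the more downhill that next step is. For steps of this kind the more reliable ωB97M-V/def2-TZVP puts the reaction energy about 10 kcal/mol lower than B3LYP-D3(BJ)/def2-SVP does, which would make it about -34 kcal/mol for this step. At ωB97M-V/def2-TZVP the median reaction energy for this step's class would be about -45 kcal/mol in place of -34.6 kcal/mol.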